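You asked: when these two molecules meet, which end bonds to which, and how high is the barrier each way?

Let us take it slowly and begin with what is drawn. The first molecule is the azomethine ylide `CC/[CH:1]=[N+:6](/C)[CH2-:4]`. C1 carries an ethyl group and one hydrogen, C4 is a bare methylene end, and N6 between them carries a methyl group. N6 bears the formal positive charge and C4 the formal negative one. The second molecule is the alkyne `CC[C:8]#[C:7]C`, whose triple bond joins C7, carrying a methyl group, to C8, carrying an ethyl group.

Each end of the ylide must find one alkyne carbon, and there are two ways to pair them. Path 1 is `CC/[CH:1]=[N+:6](/C)[CH2-:4].CC[C:8]#[C:7]C>>CC[C@H:1]1[N:6](C)[CH2:4][C:8](CC)=[C:7]1C`: C1-C7 forms and C4-C8 forms. Path 2 is `CC/[CH:1]=[N+:6](/C)[CH2-:4].CC[C:8]#[C:7]C>>CC[C@@H:1]1[N:6](C)[CH2:4][C:7](C)=[C:8]1CC`: C1-C8 forms and C4-C7 forms. On either path C1-N6 drops to a single bond, and the triple bond between C7 and C8 becomes a double bond. The new ring in each product holds five atoms: C1, N6, C4, C7 and C8. In `CC[C:8]1=[C:7](C)[C@@H:1](CC)[N:6](C)[CH2:4]1` the ethyl-bearing C1 stands next to the methyl-bearing C7. In `CC[C:8]1=[C:7](C)[CH2:4][N:6](C)[C@H:1]1CC` the ethyl-bearing C1 stands next to the ethyl-bearing C8.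

Before any energy, what would one expect from these structures alone? The forecaster reasoned that C7 and C8 would differ little in electronic character. It thought that the choice would come down to the size of the groups at the forming bonds. The forecaster argued that path 1 would pair the ethyl-bearing C1 with the methyl-bearing C7. It reasoned that path 2 would bring the two ethyl groups onto neighbouring forming centres. The forecaster expected that path 1 would have the lower barrier.

The setting, unless another is named: electronic energy, ωB97M-V/def2-TZVP//B3LYP-D3(BJ)/def2-SVP, the gas phase, with a barrier measured from the separated molecules. The blind forecast that path 1 would have the lower barrier does not hold: the barrier in electronic energy above the separated molecules at ωB97M-V/def2-TZVP//B3LYP-D3(BJ)/def2-SVP in the gas phase on path 2, 5.0 kcal/mol, and that on path 1, 5.0 kcal/mol, are about the same.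

Now follow each path to its transition state, where the reacting atoms form a ring of five atoms. How far have the new bonds come at that point? The bond orders are of Wiberg's kind, in the IAO basis and the charges are IAO charges, at B3LYP-D3(BJ)/def2-SVP. On path 1, C1-C7 has covered 20% of the way to its product bond order at the transition state of path 1, and C4-C8 has covered 21% of the way to its product bond order. C4-C8 and C1-C7 are about equally far along at the transition state of path 1. Turning to path 2, C1-C8 has covered 20% of the way to its product bond order at the transition state of path 2, and C4-C7 has covered 21% of the way to its product bond order. At the transition state of path 2, C4-C7 and C1-C8 are about equally far along. The transition state is early in both paths.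

Put the two barriers side by side and a single figure remains: the barrier in electronic energy above the separated molecules at ωB97M-V/def2-TZVP//B3LYP-D3(BJ)/def2-SVP in the gas phase of path 1 and that of path 2 lie 0.0 kcal/mol apart, which counts as about the same. Path 2 and path 1 lie too close to name a winner.

What do the two saddle points look like in their charges? Turning to the ylide ends, the two paths are about the same in the charge on C1 and the charge on C4, all at the transition state. On the alkyne carbons, the calculation has C7 with a charge of -0.10 e at the transition state of path 1 and C8 with a charge of -0.10 e. Path 2 shows C8 with a charge of -0.11 e at the transition state of path 2 and C7 with a charge of -0.09 e.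

And the products? The reaction energy in electronic energy between the separate, relaxed molecules of the two sides at ωB97M-V/def2-TZVP//B3LYP-D3(BJ)/def2-SVP in the gas phase on path 2, -84.3 kcal/mol, and that on path 1, -84.1 kcal/mol, are about the same. A second pair of barriers can stand beside the first: the barrier in electronic energy above the separated molecules at B3LYP-D3(BJ)/def2-SVP in the gas phase on path 2, 1.9 kcal/mol, and that on path 1, 1.9 kcal/mol, are about the same.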